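Given `CCC(=O)/C(C)=[S+]/[O-]` and `CC#CBr`, which alkyne carbon ends up bonded to the sulfine carbon, the one carrying bromine or the one carrying methyl?

Labels now, or I'll lose track of them. With labels, the first partner is `CCC(=O)/[C:7](C)=[S+:6]/[O-:2]` and the second is `C[C:1]#[C:9]Br`. C7 carries a methyl group and a carbonyl group with an ethyl group on it. C7 is double-bonded to S6, and S6 is bonded to O2, with a formal plus charge on S6 and a formal minus charge on O2. In the second molecule, C1 carries a methyl group, C9 carries the bromine, and a triple bond joins the two. The three-atom unit has C7 and O2 as its ends, the alkyne unit has C1 and C9, so a ring closes whichever way the molecules meet, and there are exactly two ways to pair the ends.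

The bromo-bearing carbon at carbon path: this sulfine has two forms, and this step starts from the one with the larger group on carbon across from the oxygen; its barrier and reaction energy count from that form alone. Here C7-C9 forms and O2-C1 forms, as drawn: `CCC(=O)/[C:7](C)=[S+:6]/[O-:2].C[C:1]#[C:9]Br>>CCC(=O)[C@@:7]1(C)[S:6][O:2][C:1](C)=[C:9]1Br`. The product is `CCC(=O)[C@@:7]1(C)[S:6][O:2][C:1](C)=[C:9]1Br`, with the bromine on the ring carbon attached to C7 and the methyl group on the ring carbon attached to O2.

The bromo-bearing carbon at oxygen path: this sulfine has two forms, and this step starts from the one with the larger group on carbon across from the oxygen; its barrier and reaction energy count from that form alone. Here the pairing is crossed: C7-C1 forms and O2-C9 forms, as drawn: `CCC(=O)/[C:7](C)=[S+:6]/[O-:2].C[C:1]#[C:9]Br>>CCC(=O)[C@:7]1(C)[S:6][O:2][C:9](Br)=[C:1]1C`. The product is `CCC(=O)[C@:7]1(C)[S:6][O:2][C:9](Br)=[C:1]1C`, with the bromine on the ring carbon attached to O2 and the methyl group on the ring carbon attached to C7.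

Both products have a ring of five atoms: C7, S6, O2 and the two former alkyne carbons. In both drawings C7-S6 drops to a single bond, and the triple bond between C1 and C9 ends up as a double bond in the ring. The fork is which ends meet. At both transition states the reacting atoms form a ring of five atoms, and both are s-trans at the carbonyl group on C7.

So, things to settle. How far have the new bonds come at each transition state? How evenly do the two new bonds share that progress on each path? What barrier does each path have?

The bond orders are of Wiberg's kind, in the IAO basis, at B3LYP-D3(BJ)/def2-SVP. Going through the new bonds one path at a time, C7-C9 stands at 32% of its change in bond order at the transition state of the bromo-bearing carbon at carbon path, and O2-C1 stands at 26% of its change in bond order. On average the two forming bonds stand at 29% of their change in bond order. Over on the crossed pairing, C7-C1 stands at 30% of its change in bond order at the transition state of the bromo-bearing carbon at oxygen path, and O2-C9 stands at 28% of its change in bond order. On average the two forming bonds stand at 29% of their change in bond order.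

Now the energies: unless something else is named, an energy here is an electronic energy at ωB97M-V/def2-TZVP on geometries from B3LYP-D3(BJ)/def2-SVP in the gas phase and a barrier is counted from the separated molecules. Both paths start from the same two molecules. In the calculation, from the bromo-bearing carbon at carbon path to the bromo-bearing carbon at oxygen path the barrier in electronic energy above the separated molecules at ωB97M-V/def2-TZVP//B3LYP-D3(BJ)/def2-SVP in the gas phase goes up by 3.0 kcal/mol, from 23.2 kcal/mol to 26.2 kcal/mol. The bromo-bearing carbon at carbon path is favoured over the bromo-bearing carbon at oxygen path, of the paths computed.

What sets the two transition states apart? Position along the path is one question. The transition state is early in both paths. The mean share of their change in bond order that the two forming bonds have made at the transition state of the bromo-bearing carbon at carbon path, 29%, and that at the transition state of the bromo-bearing carbon at oxygen path, 29%, are about the same. How even is the bond making on each path? The synchronicity at the transition state of the bromo-bearing carbon at oxygen path, 0.97, is larger than that at the transition state of the bromo-bearing carbon at carbon path, 0.90.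

Then the products. The reaction energy in electronic energy between the separate, relaxed molecules of the two sides at ωB97M-V/def2-TZVP//B3LYP-D3(BJ)/def2-SVP in the gas phase on the bromo-bearing carbon at oxygen path, -52.6 kcal/mol, is higher than that on the bromo-bearing carbon at carbon path, -56.4 kcal/mol.

A final comparison of barriers goes in these notes: the barrier in electronic energy above the separated molecules at B3LYP-D3(BJ)/def2-SVP in the gas phase on the bromo-bearing carbon at carbon path, 13.4 kcal/mol, is lower than that on the bromo-bearing carbon at oxygen path, 16.2 kcal/mol.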